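The one bond that has to be made in `c1ccc(O[C:2](/[CH:8]=[CH:11]\[CH:5]=[CH:10]/[CH:1]=[CH2:4])=[CH2:6])cc1>>c1ccc(O/[C:2]2=[CH:8]/[CH:11]=[CH:5]\[CH:10]=[CH:1]/[CH2:4][CH2:6]2)cc1` is C4-C6, and no bond has to break outright. The open chain of the reactant runs C6, C2, C8, C11, C5, C10, C1, C4, with double and single bonds alternating along it, and its two ends are the methylene carbons C6 and C4. C2 carries the phenoxy group. As drawn, C4-C1, C10-C5, C11-C8 and C2-C6 drop to a single bond, while C1-C10, C5-C11 and C8-C2 rise to a double bond. The product is an eight-membered carbocycle. How high is the saddle point between these two structures? How far does that figure move from one kind of energy to the next, and how far from one level of theory to the next on the same geometries?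

The step drawn here, read from left to right, is an 8 pi electrocyclic ring closure of an octatetraene. The barrier is counted from the lowest conformer of the tetraene; the reactant end of the computed path is a coiled form of the chain that lies above that conformer, so a height counted from that end is smaller and is not the barrier of the reaction.

One convention comes ahead of any figure: here the level is ωB97M-V/def2-TZVP//B3LYP-D3(BJ)/def2-SVP in the gas phase, energies are told in electronic energy and a barrier is measured from the reactant at its lowest located minimum, save where something else is named. On that footing the step carries a barrier that comes to 15.0 kcal/mol in electronic energy above the reactant at its lowest located minimum at ωB97M-V/def2-TZVP//B3LYP-D3(BJ)/def2-SVP in the gas phase.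

The kinds of energy can now be taken in turn. With zero-point energy included, the step has a barrier that comes to 15.3 kcal/mol in electronic energy with zero-point energy above the reactant at its lowest located minimum at ωB97M-V/def2-TZVP//B3LYP-D3(BJ)/def2-SVP in the gas phase, and the barrier, counted from the reactant at its lowest located minimum, moves by 0.3 kcal/mol when electronic energy with zero-point energy takes the place of electronic energy at B3LYP-D3(BJ)/def2-SVP in the gas phase: the two values count as about the same.

The enthalpy of activation is the enthalpy difference between the transition state and the reactant, which adds the thermal energy of the molecule's motions to the electronic energy and the zero-point energy. For this step the calculation arrives at a barrier that comes to 14.4 kcal/mol in enthalpy above the reactant at its lowest located minimum at ωB97M-V/def2-TZVP//B3LYP-D3(BJ)/def2-SVP in the gas phase, and the barrier, counted from the reactant at its lowest located minimum, moves by 0.6 kcal/mol when enthalpy takes the place of electronic energy at B3LYP-D3(BJ)/def2-SVP in the gas phase: the two values count as about the same.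

The next kind is free energy, where the step shows a barrier that comes to 17.1 kcal/mol in free energy (harmonic, 1 atm) above the reactant at its lowest located minimum at ωB97M-V/def2-TZVP//B3LYP-D3(BJ)/def2-SVP in the gas phase, and the barrier, counted from the reactant at its lowest located minimum, rises by 2.1 kcal/mol when free energy (harmonic, 1 atm) takes the place of electronic energy at B3LYP-D3(BJ)/def2-SVP in the gas phase. Once the low modes are treated after Grimme, the step has a barrier that comes to 16.4 kcal/mol in free energy (low modes after Grimme, 1 atm) above the reactant at its lowest located minimum at ωB97M-V/def2-TZVP//B3LYP-D3(BJ)/def2-SVP in the gas phase, and the barrier, counted from the reactant at its lowest located minimum, rises by 1.4 kcal/mol when free energy (low modes after Grimme, 1 atm) takes the place of electronic energy at B3LYP-D3(BJ)/def2-SVP in the gas phase.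

The standard state remains. In the harmonic treatment the step carries a barrier that comes to 17.1 kcal/mol in free energy (harmonic, 1 M) above the reactant at its lowest located minimum at ωB97M-V/def2-TZVP//B3LYP-D3(BJ)/def2-SVP in the gas phase, and the barrier, counted from the reactant at its lowest located minimum, rises by 2.1 kcal/mol when free energy (harmonic, 1 M) takes the place of electronic energy at B3LYP-D3(BJ)/def2-SVP in the gas phase. With the low modes after Grimme it carries a barrier that comes to 16.4 kcal/mol in free energy (low modes after Grimme, 1 M) above the reactant at its lowest located minimum at ωB97M-V/def2-TZVP//B3LYP-D3(BJ)/def2-SVP in the gas phase, and the barrier, counted from the reactant at its lowest located minimum, rises by 1.4 kcal/mol when free energy (low modes after Grimme, 1 M) takes the place of electronic energy at B3LYP-D3(BJ)/def2-SVP in the gas phase.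

What do other levels of theory give on the same geometries? With the saddle point and the minima on both sides kept as optimised at B3LYP-D3(BJ)/def2-SVP, the barrier in electronic energy above the reactant at its lowest located minimum in the gas phase comes to 11.6 kcal/mol at B3LYP-D3(BJ)/def2-SVP, 13.2 kcal/mol at M06-2X/6-31G(d), 11.5 kcal/mol at PBE0-D3(BJ)/def2-TZVP, 13.7 kcal/mol at ωB97X-D/6-311+G(d,p) and 15.0 kcal/mol at ωB97M-V/def2-TZVP. Taken one at a time against the level of the geometries, from B3LYP-D3(BJ)/def2-SVP to M06-2X/6-31G(d)//B3LYP-D3(BJ)/def2-SVP the barrier, counted from the reactant at its lowest located minimum, rises by 1.6 kcal/mol; both barriers are in electronic energy in the gas phase. In the same comparison, from B3LYP-D3(BJ)/def2-SVP to PBE0-D3(BJ)/def2-TZVP//B3LYP-D3(BJ)/def2-SVP the barrier, counted from the reactant at its lowest located minimum, moves by 0.1 kcal/mol: the two values count as about the same; both barriers are in electronic energy in the gas phase. Likewise, from B3LYP-D3(BJ)/def2-SVP to ωB97X-D/6-311+G(d,p)//B3LYP-D3(BJ)/def2-SVP the barrier, counted from the reactant at its lowest located minimum, rises by 2.1 kcal/mol; both barriers are in electronic energy in the gas phase.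

The step ends in the ring with a reaction energy that comes to -24.0 kcal/mol in electronic energy between the minima at the two ends of the path at B3LYP-D3(BJ)/def2-SVP in the gas phase. The same step has a reaction energy that comes to -25.9 kcal/mol in electronic energy between the minima at the two ends of the path at ωB97M-V/def2-TZVP//B3LYP-D3(BJ)/def2-SVP in the gas phase.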